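`C/[CH:8]=[C:3](\O)[C@@H:2](C)[OH:1]`

C8-O1 has to be made and C2-O1 has to be broken: those are the two bonds you watch in `C/[CH:8]=[C:3](\O)[C@@H:2](C)[OH:1]>>C[C@H:8]([OH:1])/[C:3](O)=[CH:2]/C`. The bonds that change in this step: a carbon-oxygen bond forms, a carbon-oxygen bond breaks, a carbon-carbon single bond becomes a double bond and a carbon-carbon double bond becomes a single bond; the members of its class, steps that start from one molecule, drawn from two public data sets and recomputed here, share this pattern. Membership goes by the changing bonds and by which of them share an atom, not by what else the molecule bears; the largest member has 10 non-hydrogen atoms. What is the molecule you start from? It is an open chain of five carbons, and it is both an enol and an alcohol. O1 is a hydroxyl oxygen, bonded to C2 and carrying its hydrogen. C2 is the stereocentre: besides O1 it bears a methyl group and a hydrogen, and a single bond joins it to C3. C3 carries another hydroxyl group, one without a label, and a double bond to C8. C8 bears a hydrogen and a methyl group. And the carbon frame? C3-C8 drops to a single bond and C2-C3 rises to a double bond. At the saddle point O1, C2, C3 and C8 form a ring of four atoms. What is new in the product? C8 is now the stereocentre and bears O1 with its hydrogen, and C2 is now an alkene carbon. Strip off the labels and you see that the product is the mirror image of the reactant. Gas phase, electronic energies, barriers from the minimum at the reactant end of the path; the geometries come from B3LYP-D3(BJ)/def2-SVP. The barrier of this step: 74.3 kcal/mol at B3LYP/def2-SVP; 73.7 kcal/mol at B3LYP-D3(BJ)/def2-SVP; the move, -0.6 kcal/mol. Eight of ten of the 302 steps of its class computed alike show a move between -1.1 kcal/mol and +0.2 kcal/mol, with a median of -0.4 kcal/mol: this step lies inside that span. The class's median move is small, -0.4 kcal/mol, so it is the allowance that counts; take the barrier at B3LYP/def2-SVP of a next step computed alike and add the median of its class; the barrier at B3LYP-D3(BJ)/def2-SVP should lie within 0.7 kcal/mol of that: the sum lay that near in eight of ten or more of the steps counted. This step's own barriers, 74.3 kcal/mol at B3LYP/def2-SVP and 73.7 kcal/mol at B3LYP-D3(BJ)/def2-SVP, differ by 0.6 kcal/mol; once the median is added the distance is 0.2 kcal/mol (the sum: 73.9 kcal/mol): within the allowance. This step is itself among the 302 steps counted.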